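Let us write up what has to happen. In `FC(F)[C:5]#[N+:4][CH2-:2].c1coc([C:3]#[N:1])n1>>FC(F)[C:5]1=[N:4][CH2:2][N:1]=[C:3]1c1ncco1` the bonds C5-C3 and C2-N1 form, and nothing breaks as drawn. That is the oxazol-2-yl member, and the other three members carry the same labels on the same reacting atoms: C5 and C2 belong to one molecule, C3 and N1 to the other.

Take the molecule `[CH2-:2][N+:4]#[C:5]C(F)F`, which is the same in all four members. Its methylene end is C2, bonded to N4, and N4 is joined by a triple bond to C5, which carries a difluoromethyl group. As drawn, N4 bears the formal plus charge and C2 the formal minus charge. The molecule it meets has a cyano group, with C3 joined to N1 by a triple bond. The product `FC(F)[C:5]1=[N:4][CH2:2][N:1]=[C:3]1c1ncco1` holds a five-membered ring. Walking round that ring, we pass C5, then N4, C2, N1 and C3. C3-N1 and N4-C5 are each drawn triple at the start and double at the end. All of this happens in the same step.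

What varies is the group on C3. The cyano compound is `[N:1]#[C:3]c1ncco1` in the oxazol-2-yl member, `CCC[C:3]#[N:1]` in the propyl member, `[N:1]#[C:3]c1cc(F)cc(F)c1` in the 3,5-difluorophenyl member and `[N:1]#[C:3]C(F)(F)F` in the trifluoromethyl member. In every case the group is bonded directly to C3, the carbon that takes up the new bond to C5, and it stands two bonds from N1.

As drawn, the four fall into two pairs. The oxazol-2-yl and 3,5-difluorophenyl groups are attached through a ring carbon. The propyl and trifluoromethyl groups are attached through a carbon with four single bonds. Within the first pair, the oxazol-2-yl group is a five-membered ring in which an oxygen and a nitrogen flank the attached carbon. The 3,5-difluorophenyl group is a six-membered carbon ring with two fluorines, neither of them next to the attached carbon. Within the second pair, the propyl group carries no fluorine, and the trifluoromethyl group has three on the carbon next to C3.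

So the questions on the board are these. How high is the barrier for each group? What else changes from member to member along with it: the reaction energy, the two forming distances, the charges on the reacting atoms?

We start with the climb itself, and we need a convention for it: energies are given in electronic energy at ωB97M-V/def2-TZVP//B3LYP-D3(BJ)/def2-SVP in the gas phase and a barrier is counted from the complex of the two partners, unless something else is named. In rising order of the barrier in electronic energy above the complex of the two partners at ωB97M-V/def2-TZVP//B3LYP-D3(BJ)/def2-SVP in the gas phase: the trifluoromethyl member, 5.8 kcal/mol; the oxazol-2-yl member, 10.3 kcal/mol; the 3,5-difluorophenyl member, 12.5 kcal/mol; the propyl member, 15.8 kcal/mol. The calculation finds a range of 10.0 kcal/mol between the lowest and the highest value of the barrier in electronic energy above the complex of the two partners at ωB97M-V/def2-TZVP//B3LYP-D3(BJ)/def2-SVP in the gas phase in the series. Beside it stands a range of 12.3 kcal/mol between the lowest and the highest value of the barrier in electronic energy above the complex of the two partners at B3LYP-D3(BJ)/def2-SVP in the gas phase in the series.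

Now the reaction energies, taken between the two ends of the path. In rising order of the reaction energy in electronic energy between the minima at the two ends of the path at ωB97M-V/def2-TZVP//B3LYP-D3(BJ)/def2-SVP in the gas phase: the trifluoromethyl member, -66.6 kcal/mol; the oxazol-2-yl member, -63.3 kcal/mol; the 3,5-difluorophenyl member, -60.9 kcal/mol; the propyl member, -57.5 kcal/mol. Does the reaction energy go along with the barrier here? Among the four members, the reaction energy between the minima at the two ends of the path rises with the barrier in electronic energy above the complex of the two partners at ωB97M-V/def2-TZVP//B3LYP-D3(BJ)/def2-SVP in the gas phase.

Next come the two new bonds at the saddle point. One convention is needed to speak of how far they have come: by bond order is meant the Wiberg bond order in the IAO basis, by charge the IAO charge, at B3LYP-D3(BJ)/def2-SVP. For the position of the saddle point on the path, the transition state is early in all four members.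

We begin with the bond that joins C5 to the carbon bearing the group. In rising order of the length of C5-C3 at the transition state: the trifluoromethyl member, 2.19 Å, and the oxazol-2-yl member, 2.20 Å, about the same; the propyl member, 2.25 Å; the 3,5-difluorophenyl member, 2.32 Å. Does the C5-C3 distance go along with the barrier here? Among the four members, in four of the five pairs that differ in both, the lower barrier in electronic energy above the complex of the two partners at ωB97M-V/def2-TZVP//B3LYP-D3(BJ)/def2-SVP in the gas phase goes with the shorter C5-C3 distance at the transition state, in the other one with the longer; in one further pair the barrier differs though that distance does not.

The other new bond is C2-N1. In rising order of the length of C2-N1 at the transition state: the 3,5-difluorophenyl member, 2.32 Å, and the propyl member, 2.32 Å, about the same; the trifluoromethyl member, 2.55 Å, and the oxazol-2-yl member, 2.57 Å, about the same. Does the C2-N1 distance go along with the barrier here? Among the four members, in every pair that differs in both, the lower barrier in electronic energy above the complex of the two partners at ωB97M-V/def2-TZVP//B3LYP-D3(BJ)/def2-SVP in the gas phase goes with the longer C2-N1 distance at the transition state; in two further pairs the barrier differs though that distance does not.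

We take two members on their own now. Comparing the new bonds inside one member, C5-C3 and C2-N1 are about equally far along at the transition state of the 3,5-difluorophenyl member, and C5-C3 and C2-N1 are about equally far along at the transition state of the propyl member.

That leaves the charges on the reacting atoms, and we set the members side by side. The atom that bears the varied group is C3. In rising order of the charge on C3 at the transition state: the trifluoromethyl member, 0.04 e; the oxazol-2-yl member, 0.08 e; the 3,5-difluorophenyl member, 0.11 e, and the propyl member, 0.11 e, about the same. Its new neighbour is C5, and here in rising order of the charge on C5 at the transition state: the 3,5-difluorophenyl member, -0.05 e, and the propyl member, -0.04 e, about the same; the trifluoromethyl member, -0.01 e, and the oxazol-2-yl member, 0.00 e, about the same. What about N1, the other end of the cyano group? The calculation has a charge of -0.26 e on N1 at the transition state of the trifluoromethyl member and a charge of -0.28 e on N1 at the transition state of the oxazol-2-yl member. The remaining two members carry a charge of -0.29 e on N1 at the transition state of the 3,5-difluorophenyl member and a charge of -0.32 e on N1 at the transition state of the propyl member.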